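`O=[S@:5]1[CH2:1][CH:6]=[CH:4][C@@H:3](c2ccc(F)cc2)[O:2]1`

The bonds to name are C1-S5 and C3-O2, both on the left of `O=[S@:5]1[CH2:1][CH:6]=[CH:4][C@@H:3](c2ccc(F)cc2)[O:2]1>>O=[S:5]=[O:2].Fc1ccc(/[CH:3]=[CH:4]/[CH:6]=[CH2:1])cc1`. The step drawn here, read from left to right, is a retro-hetero-Diels-Alder loss of sulfur dioxide from a sultine to a diene. On the left stands one molecule, the sultine: a six-membered ring running S5, C1, C6, C4, C3, O2 and back to S5. Note for later: S5 carries an exocyclic oxygen through a sulfur-oxygen double bond and is a stereocentre as drawn. C1 is a methylene, and C6 and C4 share the ring's double bond. C3 bears one hydrogen and a para-fluorophenyl group, and it is a stereocentre too. On the right stand two molecules. One is sulfur dioxide, built from S5, O2 and the exocyclic oxygen. The other is the open-chain diene, with C1 as its methylene end and the para-fluorophenyl group on C3. C1-S5 and C3-O2 break, which opens the ring at two places. No bond joins a new pair of atoms. C1-C6 rises to a double bond, and so does C4-C3, while C6-C4 drops to a single bond. O2-S5 rises to a double bond. Neither S5 nor C3 is a stereocentre on the right, and C4-C3 is drawn trans, with the aryl group opposite C6. The geometries come from B3LYP-D3(BJ)/def2-SVP and stay the same at both levels; each reaction energy is taken between the separate, relaxed molecules of the two sides; electronic energies in the gas phase are used throughout. At B3LYP/def2-SVP this step's reaction energy is 1.9 kcal/mol; at B3LYP-D3(BJ)/def2-SVP it is 10.4 kcal/mol; the shift is +8.5 kcal/mol. For this class (326 counted steps), the same change of level shifts the reaction energy by +7.7 kcal/mol in the median, by +6.0 kcal/mol to +8.9 kcal/mol in eight of ten; this step is among those counted and lies inside that span. With a further step of this class in hand, add 7.7 kcal/mol to its reaction energy at B3LYP/def2-SVP to estimate the one at B3LYP-D3(BJ)/def2-SVP; the margin is 1.7 kcal/mol, as far as that span reaches from the median; it is the shift's spread that the margin measures: how near either level comes to the true value is another matter. For this step the rule yields 1.9 kcal/mol plus 7.7 kcal/mol, that is 9.6 kcal/mol, against 10.4 kcal/mol at B3LYP-D3(BJ)/def2-SVP; 0.8 kcal/mol apart, inside the margin. A basis as small as def2-SVP describes oxidised sulfur poorly. B3LYP-D3(BJ)/def2-SVP puts this step's reaction energy too high: on the same geometries ωB97M-V/def2-TZVP gives +5.7 kcal/mol.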